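In `CC(=O)[C:6]#[N+:1][O-:9].c1coc([C:7]#[N:4])n1>>CC(=O)[c:6]1[n:1][o:9][c:7](-c2ncco2)[n:4]1`, the new bonds to make are C6-N4 and O9-C7, and the bonds to weaken are the triple bonds C6-N1 and N4-C7.

As drawn, from left to right, this step is a 1,3-dipolar cycloaddition of a nitrile oxide to a nitrile.

What are the two molecules that carry these atoms? One of them, `CC(=O)[C:6]#[N+:1][O-:9]`, has C6 triply bonded to N1. N1 bears the positive formal charge, and O9, singly bonded to N1, bears the negative one. An acetyl group stands on C6. The other molecule, `[N:4]#[C:7]c1ncco1`, is an oxazole with a cyano group, in which C7 is triply bonded to N4. C7 stands on the ring carbon between the ring oxygen and the ring nitrogen. That oxazole ring has five atoms, and none of them carries a label in the reaction.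

Which atoms meet? The two ends of the nitrile oxide, C6 and O9, take up the cyano group: C6 bonds to N4, and O9 bonds to C7. At the saddle point the reacting atoms C6, N1, O9, C7 and N4 form a ring of five atoms.

What becomes of the bonds already present? C6-N1 drops to a double bond, and N4-C7 drops to a double bond. N1-O9 is drawn as a single bond on both sides of the arrow. The drawn product carries no formal charge on N1 or O9.

What is new in the product? `CC(=O)[c:6]1[n:1][o:9][c:7](-c2ncco2)[n:4]1` holds one new ring, an oxadiazole of five atoms, with the acetyl group on C6 and the oxazole ring on C7, while N1, O9 and N4 carry no substituent.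

Counted from the separated molecules: electronic energies, gas phase, geometries from B3LYP-D3(BJ)/def2-SVP throughout. This step's barrier reads 15.6 kcal/mol at M06-2X/def2-TZVP and 12.6 kcal/mol at ωB97M-V/def2-TZVP, a move by -3.0 kcal/mol. The class's own record, 63 steps computed alike: a median move of -2.9 kcal/mol, eight of ten from -3.3 kcal/mol to -2.3 kcal/mol: this step lies inside that span. In eight of ten or more of these steps the class's median, added to the barrier at M06-2X/def2-TZVP, gave the barrier at ωB97M-V/def2-TZVP to within 0.6 kcal/mol: on a next step of the class computed alike allow for that much. This step's own sum, 12.7 kcal/mol, misses its barrier at ωB97M-V/def2-TZVP by 0.1 kcal/mol: within the allowance; taken as it is, the barrier at M06-2X/def2-TZVP misses that at ωB97M-V/def2-TZVP by 3.0 kcal/mol; this step is one of the 63 steps counted.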